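Shown `c12cc(F)ccc2[nH]cc1CCC[N:1](CCC[CH2:4][Br:8])CCC>>[nH]1c2ccc(cc2c(CCC[N+:1]2(CCC[CH2:4]2)CCC)c1)F.[Br-:8]`, the forecaster reasoned that turning a neutral molecule into a cation and an anion should be costly, since the transition state must pay for charge separation. As drawn, the step is a ring closure in which an amine drives out bromide from its own chain. Two bonds change: N1-C4 forms and C4-Br8 breaks. The drawn product holds a five-membered ring with a positive charge on nitrogen, and bromide stands apart as an anion.

What could pay part of that price? The forecaster judged bromide to be a good leaving group with a weak carbon bond. It thought the primary carbon C4 open to attack and the trialkylamine nitrogen a strong nucleophile. The forecaster argued that ring closure should freeze only a few rotors and carry a small entropy penalty. It expected the tether to bend the approach away from a straight line, at some cost. It reasoned that the ammonium centre and the departing bromide should stay close, and that their attraction should help. The indole might reach back toward the bromide, but the forecaster judged the net gain to be small. From all this the forecaster inferred one figure for the barrier.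

And the geometry? The forecaster reasoned that bromide can leave only once charge has substantially developed, so C4-Br8 should be greatly stretched. It thought N1-C4 should be fairly short, but the ring constraint should keep it somewhat longer than in an open-chain case.

To test any of this, one has to ask where the numbers come from. The source of coordinates and energies is a neural network potential, OrbMol v2. Gas-phase free energy (298 K and 1 atm, low modes treated after Grimme) is meant, counted from the minimum at the start of the path, where nothing else is named.

How high, then, is the barrier? The computation yields a barrier that comes to 22.7 kcal/mol. The blind guess of 21.0 kcal/mol for the barrier lay 1.7 kcal/mol too low. A single initial conformer stands behind the barrier.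

What separates the two sides of the step in energy? The step comes with a -1.9 kcal/mol reaction energy between the path's two minima, the products staying together as an ion pair.

What has to be known about the transition state is how far each changing bond has come. The Wiberg bond orders stem from GFN2-xTB. The saddle point carries a bond order of 0.33 for N1-C4 at the saddle and a bond order of 0.55 for C4-Br8.

Now the distances, beginning with the leaving bromide. The reactant has a C4-Br8 distance of 1.95 Å at the path's reactant end, and the saddle point has a C4-Br8 separation of 2.50 Å at the transition state. The forecast of 2.60 Å for C4-Br8 was 0.10 Å too long.

And on the nitrogen side? The product has N1-C4 at 1.53 Å at the path's end, and the saddle point has N1-C4 of length 2.04 Å in the transition state. The forecast of 2.08 Å for N1-C4 lay 0.04 Å too long. The potential approximates ωB97M-V with def2-TZVPD.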